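Five atoms make up the ring in which the bonds change in `COC(=O)[C:2]#[N+:6][N-:5]C.COCC[C:3]#[CH:9]>>COCC[c:3]1[c:2](C(=O)OC)[n:6][n:5](C)[cH:9]1`. Three of them, C2, N6 and N5, belong to the first reactant, a dipole, and the other two, C3 and C9, belong to the second, a terminal alkyne. In the dipole C2 is joined by a triple bond to N6, which carries a formal positive charge, and N6 is joined by a single bond to N5, which carries a formal negative charge. A methyl ester group sits on C2 and a methyl group sits on N5. In the alkyne C3 and C9 are joined by a triple bond. C9 is the terminal carbon and bears a hydrogen, while C3 bears a two-carbon chain that ends in a methoxy group. The two molecules join end to end: C2-C3 forms between the ester-bearing carbon and the substituted alkyne carbon, and N5-C9 forms between the methylated nitrogen and the terminal carbon. None of the drawn bonds breaks. In the product the former triple bonds, C2-N6 and C3-C9, are bonds of the new ring, and the formal charges are gone. Of this reaction's class 33 reactions are computed by us and summarised on a card (the numbers of one class's reactions, counted together); each is, as drawn, a 1,3-dipolar cycloaddition of a nitrile imine to an alkyne; they all pair a nitrile imine with a terminal alkyne; for each the path counted is the one that bonds the substituted carbon of the alkyne to the carbon end of the dipole; in all they have 10 to 15 non-hydrogen atoms. Electronic energies throughout, at ωB97M-V/def2-TZVP//B3LYP-D3(BJ)/def2-SVP in the gas phase; barriers are measured from the separated molecules. From 1.5 kcal/mol to 9.4 kcal/mol run the middle eight tenths of the card's barriers; the median of all is 5.5 kcal/mol. With each member left out in turn, the median of the others misses its barrier by 2.3 kcal/mol on the mean and comes within two kcal/mol for 52% of them. This reaction's own estimate, made without it, is 5.4 kcal/mol. The barrier that the calculation finds for this reaction is 9.5 kcal/mol. Among the card's barriers this one lies at the upper edge of the span that holds eight of ten, within 0.1 kcal/mol of that end. By 4.1 kcal/mol the estimate is too low: a miss larger than the card's mean error, 2.3 kcal/mol. At the saddle point, C2-C3: between 2.32 Å and 2.47 Å in eight of ten of the card's reactions, 2.36 Å by the card's estimate, 2.32 Å in the calculation; N5-C9: between 2.28 Å and 2.45 Å in eight of ten of the card's reactions, 2.37 Å by the card's estimate, 2.43 Å in the calculation.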